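In `CC[C:8](C)=[N+:2]=[N-:9].CO[C:5]#[C:1]C>>CC[C@@:8]1(C)[N:2]=[N:9][C:1](C)=[C:5]1OC`, two bonds have to be made, C8-C5 and N9-C1, and none has to be broken outright. As drawn, from left to right, this step is a 1,3-dipolar cycloaddition of a diazo compound to an alkyne. The diazo compound contributes a chain of three atoms, C8, N2 and N9, with the formal positive charge on N2 and the formal negative charge on N9. C8, the carbon end of that chain, carries a methyl group and an ethyl group and no hydrogen. The alkyne has two different ends: C5 carries a methoxy group through its oxygen, and C1 carries a methyl group. As the new bonds form, C8-N2 drops to a single bond and C5-C1 drops to a double bond. New in the product is a five-membered ring of C8, N2, N9, C1 and C5, drawn with no formal charges. C8, now bonded to N2, C5, a methyl group and an ethyl group, is a stereocentre drawn in one configuration. Both barriers are electronic energies in the gas phase, counted from the complex of the two partners, on geometries from B3LYP-D3(BJ)/def2-SVP. 16.6 kcal/mol at M06-2X/def2-TZVP, 15.3 kcal/mol at ωB97M-V/def2-TZVP: this step's barrier moves by -1.3 kcal/mol between the two. The moves of 54 steps computed alike in its class have the median -1.5 kcal/mol; between -2.1 kcal/mol and -1.1 kcal/mol fall eight of ten moves: this step lies inside that span. The barrier at ωB97M-V/def2-TZVP of a next step computed alike is estimated by its barrier at M06-2X/def2-TZVP with the class's median added, give or take 0.6 kcal/mol: eight of ten or more of the counted steps lay inside. Before anything is added, this step's two barriers stand 1.3 kcal/mol apart; the median puts the sum at 15.1 kcal/mol, a distance of 0.2 kcal/mol: within the allowance. This step is one of the 54 steps counted.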